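What do the drawn structures say before any number is asked for? The reaction is `[CH:2]#[N+:4][O-:8].COC(=O)[C:6]1=[CH:1]CCC1=O>>COC(=O)[C@:6]12C(=O)CC[C@H:1]1[CH:2]=[N:4][O:8]2`, and partner A is `[CH:2]#[N+:4][O-:8]`, which bears C2, N4 and O8, and partner B is `COC(=O)[C:6]1=[CH:1]CCC1=O`, which bears C1 and C6. C2 carries one hydrogen and is the carbon end of a chain of three atoms, with N4 in the middle and O8, formally negative, at the other end. In the five-membered ring of the other molecule, C1 bears only a hydrogen. C6 bears the methyl ester group and is joined to the carbon of the ring ketone. Two bonds form, C2-C1 and O8-C6, and a new five-membered ring is closed onto the old one.

Which of the two bonds should be trusted to move sooner? The forecaster mistook the carbon end of the three-atom chain for the nucleophilic end, which in a nitrile oxide is the oxygen, and reasoned that the unsubstituted alkene carbon would be the electrophilic site. It therefore expected the carbon-carbon bond to be further along at the transition state. The forecaster thought that the oxygen would stay farther out, since its target carbon would become quaternary with ester and ketone beside it. For the barrier the forecaster argued that the electronic part should be low for a small dipole and a doubly activated alkene, but that the cost of bringing two molecules to one would add to the free energy.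

What has to be known next is the geometry of the saddle point. There the reacting atoms form a ring of five atoms, and the optimised structure has C2-C1 at 2.07 Å and O8-C6 at 2.47 Å at the transition state. On the carbon-carbon distance, the forecast of 2.20 Å for C2-C1 is 0.13 Å longer than the calculated value and counts as a hit. The forecast of 2.50 Å for O8-C6 is 0.03 Å longer than the calculated value and counts as a hit.

Distances alone do not tell how far a bond has come, and a second measure is needed; the charges are IAO charges and the bond orders are of Wiberg's kind, in the IAO basis, at B3LYP-D3(BJ)/def2-SVP. By that measure the bond order of O8-C6 at the transition state, 0.16, is smaller than that of C2-C1, 0.37. Followed from end to end, the path runs in one stage, and along the path C2-C1 changes before O8-C6. As to which bond has advanced further, the blind forecast that C2-C1 would be further along than O8-C6 at the transition state holds: at the transition state, O8-C6 is less advanced than C2-C1.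

What does each molecule pay to reach this shape? Before any energy a convention must be fixed: energies are given in free energy (harmonic, 1 atm) at ωB97M-V/def2-TZVP//B3LYP-D3(BJ)/def2-SVP in the gas phase, unless something else is named, and a barrier is counted from the separated molecules. In the split of the electronic barrier, the 16.0 kcal/mol of electronic energy to distort partner A, the 6.3 kcal/mol of electronic energy to distort partner B and the electronic interaction energy of -14.5 kcal/mol between them add up to the barrier of 7.8 kcal/mol in electronic energy above the separated molecules at B3LYP-D3(BJ)/def2-SVP in the gas phase.

How high, finally, is the climb in free energy? The calculation gives a barrier in free energy (harmonic, 1 atm) above the separated molecules at ωB97M-V/def2-TZVP//B3LYP-D3(BJ)/def2-SVP in the gas phase that comes to 26.5 kcal/mol. Set against this value, the blind forecast of 23.0 kcal/mol for the barrier in free energy (harmonic, 1 atm) above the separated molecules at ωB97M-V/def2-TZVP//B3LYP-D3(BJ)/def2-SVP in the gas phase lies 3.5 kcal/mol under the calculated value.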